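`CC(C)(C)/[C:8](=[N:7]/[CH3:5])[O:3]C`

Let us put up what stays the same in both reactions. In each reactant a methoxy oxygen, O3, sits on C8, C8 is double-bonded to N7, and N7 carries the methyl carbon C5. In each case one product is dimethyl ether, `C[O:3][CH3:5]`, and the other is a nitrile built from C8 and N7. Read off the drawings, C5-O3 forms, the bond from C5 to N7 breaks, and C8-O3 breaks. The reacting atoms O3, C5, N7 and C8 make a ring of four atoms at the transition state.

What changes is the group on C8, an atom that gives up its bond to O3. We write the tert-butyl member as `CC(C)(C)/[C:8](=[N:7]/[CH3:5])[O:3]C>>C[O:3][CH3:5].CC(C)(C)[C:8]#[N:7]`, and the amino member as `C[O:3]/[C:8](N)=[N:7]\[CH3:5]>>C[O:3][CH3:5].N[C:8]#[N:7]`. The questions on the board: what does this one exchange do to the barrier? Which of the changing bonds has come further at each saddle point? Where does the charge sit on the reacting atoms?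

For the energies, barriers are counted from the reactant as the data set optimised it on its own; unless something else is named they are given in electronic energy, in the gas phase, at B3LYP-D3/TZVP. The energies are the RGD1 data set's own, at B3LYP-D3/TZVP; the set assigned each saddle point to its reaction with a trained classifier and reports no path followed from any of them at a DFT level; bond orders and charges are ours, at B3LYP-D3(BJ)/def2-SVP on the data set's geometries. On the barrier itself, from the amino member to the tert-butyl member the barrier in electronic energy at B3LYP-D3/TZVP in the gas phase (above the reactant as the data set optimised it on its own) goes down by 5.2 kcal/mol, from 89.6 kcal/mol to 84.4 kcal/mol.

Now the two saddle points; the bond orders are of Wiberg's kind, in the IAO basis and the charges are IAO charges, at B3LYP-D3(BJ)/def2-SVP on the data set's geometries. The group stands on C8. We ask about C8-O3 in the amino member: at the transition state of the amino member, C8-O3 is less advanced than C5-N7. Then the methyl carbon C5, held between N7 and O3: at the transition state of the amino member, C5-O3 is less advanced than C5-N7. For the other member the calculation finds that N7-C5 is further along than C5-O3 at the transition state of the tert-butyl member. On where each saddle point lies between its two sides, the transition state is central in both members. A good part of the comparison goes into one line: the two members are about the same in the mean share of their change in bond order that the three forming and breaking bonds have made, the charge on C5, the charge on O3 and the synchronicity, all at the transition state.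

We turn to what differs. On the carbon that bears the varied group, the charge on C8 at the transition state of the tert-butyl member, 0.23 e, is more negative than that at the transition state of the amino member, 0.32 e. On its nitrogen neighbour, the charge on N7 at the transition state of the tert-butyl member, -0.42 e, is more positive than that at the transition state of the amino member, -0.50 e. For the two sides of each step, the reaction energy in electronic energy at B3LYP-D3/TZVP in the gas phase (between the molecules of the two sides, each as the data set optimised it on its own) for the amino member, 18.3 kcal/mol, is higher than that for the tert-butyl member, 5.3 kcal/mol.

Does the charge on N7 go along with the barrier here? In this pair the lower barrier in electronic energy at B3LYP-D3/TZVP in the gas phase goes with the less negative charge on N7 at the transition state.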